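`C[c:9]1[nH][cH:4][c:1](N)[c:5]1O`

Which bonds have to be made and broken among C9, C4, C5 and C1 in `C[c:9]1[nH][cH:4][c:1](N)[c:5]1O>>C[C:9]12N[CH:4]1[C:1](N)=[C:5]2O`?

A class means here the same pattern of bonds that form, break or change their order, between the same elements; its members are steps of two public data sets, computed anew.

What is the reactant? It is a pyrrole: a five-membered ring of one nitrogen and four carbons, with a hydrogen on the nitrogen. Going round the ring from the nitrogen, the carbons are C9, C5, C1 and C4.

What does each of these carbons carry? C9 bears a methyl group, C5 a hydroxyl group, C1 an amino group and C4 a hydrogen. As drawn, the ring holds two double bonds, one between C9 and C5 and one between C1 and C4, and a single bond joins C5 to C1.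

Which bond is new? C9 and C4 are the two carbons bonded to the ring nitrogen, and in the reactant they have no bond to each other. C9-C4 forms, and it is the one bond marked as forming. No bond breaks outright, and no hydrogen changes its atom.

What becomes of the double bonds? C5-C9 drops to a single bond. C1-C4 drops to a single bond. C5-C1 rises to a double bond.

What does the product contain? The new bond C9-C4 is shared by two new rings: a three-membered ring closed by the nitrogen and a four-membered ring closed by C5 and C1. C9 now bears four single bonds, and C4 bears three bonds to ring atoms and its hydrogen. The amino and hydroxyl groups stand on the two ends of the new double bond.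

Barriers from the minimum at the reactant end of the path, in electronic energy, in the gas phase, on geometries optimised at B3LYP-D3(BJ)/def2-SVP.

At M06-2X/def2-TZVP this step's barrier is 94.7 kcal/mol, at ωB97M-V/def2-TZVP 92.9 kcal/mol: a move by -1.8 kcal/mol.

Of its class 60 steps are computed alike: for them that move has a median of -1.2 kcal/mol, and eight of ten lie between -1.9 kcal/mol and -0.7 kcal/mol: this step lies inside that span.

A next step of this class computed alike: its barrier at M06-2X/def2-TZVP plus the class's median, give or take 0.7 kcal/mol, is what to expect at ωB97M-V/def2-TZVP: it held in eight of ten or more of these steps.

This step's own sum, 93.5 kcal/mol, misses its barrier at ωB97M-V/def2-TZVP by 0.6 kcal/mol: within the allowance; taken as it is, the barrier at M06-2X/def2-TZVP misses that at ωB97M-V/def2-TZVP by 1.8 kcal/mol; this step is one of the 60 steps counted.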